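How does this four-membered ring fall apart into two small molecules, and how high is the climb?

Start with the drawing, `O=[C:6]1[CH2:9][C@@H:8](c2ccccc2F)[O:2]1`. The ring holds four atoms: C6, C9, C8 and O2. C6 carries the exocyclic carbonyl oxygen and is bonded to the ring oxygen O2, so the ring is a cyclic ester. C9, next to the carbonyl carbon, is a plain methylene. C8 carries one hydrogen and an aryl ring with a fluorine ortho to the point of attachment, and it is bonded to O2.

The whole reaction is `O=[C:6]1[CH2:9][C@@H:8](c2ccccc2F)[O:2]1>>O=[C:6]=[CH2:9].Fc1ccccc1[CH:8]=[O:2]`. Read across the arrow: C9-C8 breaks and O2-C6 breaks, so the ring opens into two fragments. C9-C6 rises to a double bond, which gives ketene with the carbonyl oxygen still on C6. C8-O2 rises to a double bond, which gives the aldehyde that carries the fluorinated aryl ring.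

Take first what a forecaster reasoned from these structures alone. The forecaster reasoned that an acyl carbon on the ring oxygen would leave O2-C6 as the weak, polarised bond, but was probably mistaken about the weakness, since ester resonance strengthens that bond. It expected O2-C6 to stretch first and the ordinary single bond C9-C8 to trail behind. The forecaster concluded that one transition state would carry both cleavages and that the path would run in one stage. The forecaster expected that transition state to be central, with the carbonyl of the ketene largely formed there, mistaking that carbonyl for a new one: it is already present in the ester, and the carbonyl that forms is the aldehyde's. The forecaster guessed a height for the barrier as well, and it reasoned that two sigma bonds would be paid for with only one new pi bond per fragment.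

Now follow the path itself, from the ring toward the two fragments. Two conventions come with it. Energies are given in electronic energy at B3LYP-D3(BJ)/def2-SVP in the gas phase, unless something else is named, and a barrier is counted from the minimum at the reactant end of the path. Likewise, by bond order is meant the Wiberg bond order in the IAO basis.

Where on the path does the saddle point lie? The transition state comes at 61% of the stretch of the path in which the bonds change. The two ring bonds are what to look at there: at 61% of the stretch of the path in which the bonds change the electronic energy at B3LYP-D3(BJ)/def2-SVP in the gas phase is 49.8 kcal/mol above the minimum at the reactant end of the path, with C9-C8 at 2.38 Å (bond order 0.30), O2-C6 at 1.67 Å (0.54). For the place of the saddle point on the path, the blind forecast that the transition state would be central holds: judged by how far the bond changes have come, the transition state is central.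

How high is that pass? The climb comes out as a 49.8 kcal/mol barrier in electronic energy above the minimum at the reactant end of the path at B3LYP-D3(BJ)/def2-SVP in the gas phase. Beside it stands a 56.5 kcal/mol barrier in electronic energy above the minimum at the reactant end of the path at ωB97M-V/def2-TZVP//B3LYP-D3(BJ)/def2-SVP in the gas phase. The blind forecast of 40.0 kcal/mol for the barrier in electronic energy above the minimum at the reactant end of the path at B3LYP-D3(BJ)/def2-SVP in the gas phase came out 9.8 kcal/mol too low.

Now go over the top and watch the two fragments part. What is left of the ring bonds at the far end of the stretch? At 99% of the stretch of the path in which the bonds change the electronic energy at B3LYP-D3(BJ)/def2-SVP in the gas phase is 34.9 kcal/mol above the minimum at the reactant end of the path, with C9-C8 at 2.68 Å (bond order 0.03), O2-C6 at 2.21 Å (0.08).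

Do the two ring bonds change together or one after the other? The calculation lets us time each bond through its change. C9-C8 reaches half of its change at 48% of the stretch of the path in which the bonds change, and O2-C6 reaches half of its change at 62% of that stretch. The blind forecast that O2-C6 would change before C9-C8 along the path has the numbers leaning against it: they put C9-C8 ahead, though not by enough on every measure for a firm call.

Last comes the shape of the whole path. The forecast that the path would run in one stage holds: the path runs in one stage.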